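The molecule as drawn is an enol whose hydroxyl-bearing alkene carbon is bonded to a nitrogen that carries an amino group and a hydroperoxy group. In the step `C=[C:8]([OH:5])[N:3](N)[O:2]O>>C=[C:8]([O:2]O)[N:3](N)[OH:5]` the hydroxyl and hydroperoxy groups exchange places: N3-O5 and C8-O2 form, while N3-O2 and C8-O5 break. The reacting atoms form a ring of four atoms at the transition state.

The Wiberg bond orders (IAO basis, at B3LYP-D3(BJ)/def2-SVP) of the bonds that change, each at the reactant end of the path, at the transition state and at the product end: N3-O5 0.04, 0.30, 0.95; C8-O2 0.02, 0.35, 1.01; N3-O2 1.05, 0.13, 0.04; C8-O5 1.12, 0.41, 0.02.

N3-O2 joins the nitrogen to the inner oxygen of the hydroperoxy group, and N3-O5 is the new link from that nitrogen to the hydroxyl oxygen; among the bonds that form or break the one furthest along at the transition state is N3-O2, which breaks, at 91% of its change in bond order; the one least far along is N3-O5, which forms, at 29%. C8 is the alkene carbon at which one oxygen substituent replaces the other, and the transition state has a single imaginary frequency of 863i cm-1; of the stretching of the four forming and breaking bonds in that mode C8-O2 and C8-O5 make up the largest shares, 47% and 43%.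

The IAO charges on the labelled atoms, at B3LYP-D3(BJ)/def2-SVP, in e, again at the reactant end of the path, the transition state and the product end: N3 0.06, 0.03, 0.03; O2 -0.13, -0.40, -0.21; C8 0.30, 0.28, 0.27; O5 -0.46, -0.61, -0.44.

O2 is the hydroperoxy oxygen attached to nitrogen in the reactant and to carbon in the product, with the terminal hydroxyl oxygen as its other neighbour throughout. O5 is the hydroxyl oxygen, which keeps its hydrogen while passing from carbon to nitrogen. In the calculation, of the three places it is at the transition state that O2 is most negative: by 0.27 e against the reactant end of the path, by 0.19 e against the product end; of the three places it is at the transition state that O5 is most negative: by 0.15 e against the reactant end of the path, by 0.17 e against the product end. Taken together, the labelled atoms bear more charge, whatever its sign, at the transition state than at either end of the path.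

The Wiberg orders of an atom's own changing bonds, summed at the reactant end of the path, then at the transition state, then at the product end: O2 (C8-O2 and N3-O2): 1.07, 0.48, 1.05, with its lowest value at the transition state; O5 (N3-O5 and C8-O5): 1.16, 0.71, 0.97, with its lowest value at the transition state. Where a labelled atom with two or more changing bonds is more negative at the transition state than at either end of the path, the sum of these bonds' orders is lowest at the transition state, by 0.10 or more against both ends, in 95 of every 100 such atoms in the steps computed for this set as this one was, neither lowest nor highest by that much in 5, and highest in 0; O2 belongs to the 95 with the lowest sum at the transition state; O5 belongs to the 95 with the lowest sum at the transition state.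

For this exchange of the two oxygen groups between C8 and N3 the calculation gives a barrier in electronic energy above the minimum at the reactant end of the path at ωB97M-V/def2-TZVP//B3LYP-D3(BJ)/def2-SVP in the gas phase that comes to 97.3 kcal/mol.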